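Start with what sits on the reacting atoms in `[H]/[N:4]=[C:5](\N)[C:3]1(O)C[C:6]1=C`. C3 is a ring carbon of a cyclopropane that carries a hydroxyl group and the amidine carbon C5. C5 bears an amino group and is doubly bonded to N4, an imine nitrogen with one hydrogen. C6 is the neighbouring ring carbon, and it carries the exocyclic methylene group. The partner is the hydrogen molecule `[H][H]`. The product `C=[CH:6]C[C:3](O)=[C:5](N)[NH2:4]` is an open chain with an allyl arm.

Four bonds are redrawn on the way. C6-Ha forms and N4-Hb forms. Hb-Ha breaks and the ring bond C3-C6 breaks. In the drawing C5-N4 drops to a single bond and C3-C5 rises to a double bond. The six atoms Hb, Ha, C6, C3, C5 and N4 make up the ring of the transition state.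

From the structures, the forecaster reasoned that splitting the hydrogen molecule with no catalyst should be costly. It thought that the lone pair on N4 would polarize the hydrogen molecule, pulling Hb over as a proton and pushing Ha toward C6 as a hydride. The forecaster argued that opening the small ring and gaining an allylic fragment should bring the barrier down, yet it expected the barrier to stay high. Because nitrogen was pictured as starting the polarization, the forecaster expected N4-Hb to change before C6-Ha. It expected the cleavage of the hydrogen molecule and the ring opening to trail, so the path should run in two stages through one transition state. The forecaster reasoned that the step should release energy, and it guessed a central transition state.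

Now along the path, with two conventions stated beforehand. For the energies, energies are given in electronic energy at B3LYP-D3(BJ)/def2-SVP in the gas phase, unless something else is named, and a barrier is counted from the complex of the two partners. For the bonds, by bond order is meant the Wiberg bond order in the IAO basis, by charge the IAO charge.

The place to look on the way up is the hydrogen molecule held between N4 and C6, with the ring bond beside it: at 24% of the stretch of the path in which the bonds change the electronic energy at B3LYP-D3(BJ)/def2-SVP in the gas phase is 32.8 kcal/mol above the complex of the two partners, with C6-Ha at 1.58 Å (bond order 0.28), N4-Hb at 1.45 Å (0.30), Hb-Ha at 0.92 Å (0.54), C3-C6 at 1.52 Å (0.90). By these bond orders Hb-Ha has already changed more than either new bond, so the forecast that its cleavage would trail does not hold. Where does the top lie? The calculation says that the transition state comes at 28% of the stretch of the path in which the bonds change. The climb comes out as a barrier of 34.1 kcal/mol in electronic energy above the complex of the two partners at B3LYP-D3(BJ)/def2-SVP in the gas phase. Beside it, on the same geometry, the calculation gives a barrier of 42.7 kcal/mol in electronic energy above the complex of the two partners at ωB97M-V/def2-TZVP//B3LYP-D3(BJ)/def2-SVP in the gas phase. On the height: the blind forecast of 38.0 kcal/mol for the barrier in electronic energy above the complex of the two partners at B3LYP-D3(BJ)/def2-SVP in the gas phase came out 3.9 kcal/mol too high. On the place of the top: the blind forecast that the transition state would be central does not hold: judged by how far the bond changes have come, the transition state is early.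

Which of the two new bonds to hydrogen takes the lead? The calculation finds that N4-Hb is half changed at 30% of the stretch of the path in which the bonds change, and that C6-Ha is half changed at 31% of that stretch. On the sequence: the blind forecast that N4-Hb would change before C6-Ha along the path does not hold: along the path N4-Hb and C6-Ha change together.

That leaves the cyclopropane. For the ring bond, C3-C6 is half changed at 69% of the stretch of the path in which the bonds change. In the calculation, along the path C3-C6 lags behind C6-Ha, and along the path C3-C6 lags behind N4-Hb. On the shape of the path: the blind forecast that the path would run in two stages does not hold: the path has a single stage.

Past the top, the thing to watch is the ring bond, with both hydrogens at their new neighbours: at 76% of the stretch of the path in which the bonds change the electronic energy at B3LYP-D3(BJ)/def2-SVP in the gas phase is -3.4 kcal/mol above the complex of the two partners, with C6-Ha at 1.09 Å (bond order 0.92), N4-Hb at 1.02 Å (0.89), Hb-Ha at 1.78 Å (0.01), C3-C6 at 1.81 Å (0.40).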